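What happens to the silyl group in this molecule, and how high is the barrier for it?

Let us read the groups off the labelled reaction: `C[SiH:5](C)[O:6]/[C:8](C(F)(F)F)=[CH:4]\[C:3](c1ccoc1)=[O:9]>>C[SiH:5](C)[O:9]/[C:3](c1ccoc1)=[CH:4]\[C:8](C(F)(F)F)=[O:6]`. On the left, Si5 bears two methyl groups and a hydrogen, and its fourth bond goes to O6. O6 is joined to C8, and C8 also carries a trifluoromethyl group. C8 is double-bonded to C4, a carbon with one hydrogen. C4 is joined to C3, and C3 bears a furan ring and a double bond to O9. The furan ring, five atoms with one oxygen among them, is attached through a ring carbon that has no bond to the ring oxygen. So the left structure has two oxygens on one chain: O6, which holds the silicon, and O9, which holds none. The double bond between C4 and C8 is drawn with O6 and C3 on the same side, and O6, C8, C4, C3 and O9 make one run of five atoms with the silicon at one end.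

Now look at the right side. Si5 sits on O9, and O6 is a carbonyl oxygen on C8, next to the trifluoromethyl group. C3 carries the furan ring, O9 and a double bond to C4. Nothing has left the molecule and nothing has joined it: both sides hold the same atoms, and the silyl group has passed from one oxygen to the other along that run. The double bonds have traded places across the chain. The two ends are different molecules: on the left the carbonyl stands beside the furan ring, on the right beside the trifluoromethyl group. The step has one saddle point between those two ends.

Each number in a solvent rests on single points at the gas-phase geometries, in electronic energy at B3LYP-D3(BJ)/def2-SVP, and is set against the gas phase; the barrier is counted from the minimum at the reactant end of the path; up to 0.5 kcal/mol counts as about the same. For this shift of Si5 from O6 to O9, the calculation finds a barrier of 8.2 kcal/mol in the gas phase. The trifluoromethyl group stays on C8 and the furan ring stays on C3 from one end of the step to the other. With the conductor-like model, acetonitrile lowers the barrier by 0.2 kcal/mol; toluene lowers it by 0.1 kcal/mol: both count as about the same as in the gas phase. With SMD, acetonitrile lowers the barrier by 0.5 kcal/mol; toluene lowers it by 0.2 kcal/mol: both count as about the same as in the gas phase. Si5 keeps its two methyl groups and its hydrogen throughout the step. Which of the two continuum models is used, the conductor-like one or SMD, moves the barrier by no more than 0.5 kcal/mol for either solvent. The charges are IAO charges. The labelled atoms are Si5, O6, C8, C4, C3 and O9, as drawn the silicon, the two oxygens and the three carbons of the chain between them, and the bonds that change at them are O9-Si5, which forms, O6-Si5, which breaks, C3-C4 and C8-O6, which rise to double bonds, and O9-C3 and C4-C8, which drop to single bonds. Signs aside, the labelled atoms bear about as much charge at the transition state as at the reactant end of the path. Take 100 steps computed alike whose labelled atoms bear about as much charge, signs aside, at the transition state: acetonitrile in the conductor-like model lowers the barrier in 46 of them, leaves it about the same in 36 and raises it in 18; this step is among the 36 with about the same barrier; in SMD acetonitrile leaves this step's barrier about the same.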